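`C[C:6]1=[C:8](C(=O)C(F)(F)F)[C:10](=[O:1])[C:2](=[O:5])[N:3]1C`

The question is what becomes of the bonds N3-C2 and C2-C10 in the reaction `C[C:6]1=[C:8](C(=O)C(F)(F)F)[C:10](=[O:1])[C:2](=[O:5])[N:3]1C>>C/[C:6]([C:8](C(=O)C(F)(F)F)=[C:10]=[O:1])=[N:3]\C.[C-:2]#[O+:5]`, read from left to right. The step drawn here, read from left to right, is a loss of carbon monoxide from a pyrrole-2,3-dione to an imidoylketene.

Two bonds have to break, N3-C2 and C2-C10, and no bond has to be made between atoms that stand apart in the reactant. Both of these bonds end at C2, the carbonyl carbon that bears O5. The reactant is a five-membered ring of N3, C2, C10, C8 and C6, with a double bond between C6 and C8 and with carbonyl groups at C2 and C10. Breaking the two bonds takes C2 and O5 out of the ring as carbon monoxide and leaves an open chain that runs from N3 through C6 and C8 to C10. Carbon monoxide is drawn with a formal negative charge on C2 and a formal positive charge on O5, and C2-O5, a double bond in the reactant, is a triple bond in this product. In the open chain, N3-C6 rises to a double bond, the imine unit of the product. C8-C6 drops to a single bond. C10-C8 rises to a double bond, and C10 stands between C8 and O1 in the ketene unit. N3 and C6 each carry a methyl group, and C8 carries the trifluoroacetyl group through its carbonyl carbon.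

The geometries are those optimised in the gas phase, and a solvent model enters by single-point energies on them; as its zero a barrier has the reactant at its lowest located minimum; the level is B3LYP-D3(BJ)/def2-SVP throughout, and the kind of energy is electronic. From the gas phase to a conductor-like polarizable continuum model of acetonitrile this step's barrier goes from 49.4 kcal/mol to 56.8 kcal/mol, and the shift is +7.4 kcal/mol. In the class as counted, 245 steps, the shift of the barrier has +5.1 kcal/mol as its median and +4.0 kcal/mol to +6.0 kcal/mol as the span of eight in ten; this step belongs to those counted and lies above that span. With a further step of the class in view, the class's rule gives that step's barrier in the conductor-like model of acetonitrile as the one in the gas phase plus 5.1 kcal/mol, the margin being 1.1 kcal/mol, the span's greatest distance from the median; what the margin covers is the shift's spread among the counted steps, not a model's error. Worked through for this step, 49.4 kcal/mol plus 5.1 kcal/mol equals 54.5 kcal/mol; the calculation in the conductor-like model of acetonitrile gives 56.8 kcal/mol; the gap, 2.3 kcal/mol, lies outside the margin; with nothing added the gap would be 7.4 kcal/mol.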